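In `C/[N+:1]([O-:3])=[CH:6]/c1cccs1` the nitrogen N1 carries a methyl group and the negatively charged oxygen O3, and its partner C6 carries a hydrogen and a thiophene ring. In `OC[C:9]#[CH:8]` the terminal carbon C8 bears a hydrogen, while C9 bears a hydroxymethyl group. The reaction as drawn is `C/[N+:1]([O-:3])=[CH:6]/c1cccs1.OC[C:9]#[CH:8]>>C[N:1]1[O:3][C:9](CO)=[CH:8][C@H:6]1c1cccs1`.

As drawn, from left to right, this step is a 1,3-dipolar cycloaddition of a nitrone to an alkyne.

Two bonds form, and C6-C8 and O3-C9 are the new bonds. C6-N1 drops to a single bond, and C8-C9 ends as a double bond. The product `CN1OC(CO)=C[C@H]1c1cccs1` carries a new ring of five atoms. How high is the saddle point on the way to that ring? And what becomes of that height when the kind of energy, the level and the medium are varied?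

A convention comes in here: energies are given in electronic energy at ωB97M-V/def2-TZVP//B3LYP-D3(BJ)/def2-SVP in the gas phase and a barrier is counted from the complex of the two partners, unless something else is named. On that footing the step has a barrier of 24.1 kcal/mol at ωB97M-V/def2-TZVP//B3LYP-D3(BJ)/def2-SVP in the gas phase, in electronic energy, above the complex of the two partners.

The kinds of energy can now be taken in turn. Adding the zero-point term, the calculation arrives at a barrier of 23.8 kcal/mol at ωB97M-V/def2-TZVP//B3LYP-D3(BJ)/def2-SVP in the gas phase, in electronic energy with zero-point energy, above the complex of the two partners. The enthalpy scale gives a barrier of 23.0 kcal/mol at ωB97M-V/def2-TZVP//B3LYP-D3(BJ)/def2-SVP in the gas phase, in enthalpy, above the complex of the two partners. Next stands a barrier of 25.9 kcal/mol at ωB97M-V/def2-TZVP//B3LYP-D3(BJ)/def2-SVP in the gas phase, in free energy (harmonic, 1 atm), above the complex of the two partners, and in the comparison of kinds, the barrier, counted from the complex of the two partners, rises by 1.8 kcal/mol when free energy (harmonic, 1 atm) takes the place of electronic energy at B3LYP-D3(BJ)/def2-SVP in the gas phase.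

The soft vibrations can be handled in another way. In the treatment of low modes after Grimme, the entropy of each vibration lies between that of a harmonic oscillator and that of a free rotor, the softer vibration lying closer to the rotor, while zero-point energy and enthalpy stay harmonic. This treatment gives a barrier of 25.0 kcal/mol at ωB97M-V/def2-TZVP//B3LYP-D3(BJ)/def2-SVP in the gas phase, in free energy (low modes after Grimme, 1 atm), above the complex of the two partners.

The standard state is the remaining choice. The molar standard state gives a barrier of 25.9 kcal/mol at ωB97M-V/def2-TZVP//B3LYP-D3(BJ)/def2-SVP in the gas phase, in free energy (harmonic, 1 M), above the complex of the two partners, and with the treatment of low modes it gives a barrier of 25.0 kcal/mol at ωB97M-V/def2-TZVP//B3LYP-D3(BJ)/def2-SVP in the gas phase, in free energy (low modes after Grimme, 1 M), above the complex of the two partners.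

What do other levels give on the same geometries? The barrier in electronic energy above the complex of the two partners in the gas phase, always with the saddle point and the minima on both sides as optimised at B3LYP-D3(BJ)/def2-SVP, comes to 23.6 kcal/mol at B3LYP-D3(BJ)/def2-SVP, 25.4 kcal/mol at B3LYP-D3(BJ)/def2-TZVP, 20.8 kcal/mol at PBE0-D3(BJ)/def2-SVP, 24.3 kcal/mol at ωB97X-D/def2-SVP and 24.1 kcal/mol at ωB97M-V/def2-TZVP. Keeping the functional of the geometry, from B3LYP-D3(BJ)/def2-SVP to B3LYP-D3(BJ)/def2-TZVP//B3LYP-D3(BJ)/def2-SVP the barrier, counted from the complex of the two partners, rises by 1.8 kcal/mol; both barriers are in electronic energy in the gas phase. Keeping its basis set, from B3LYP-D3(BJ)/def2-SVP to PBE0-D3(BJ)/def2-SVP//B3LYP-D3(BJ)/def2-SVP the barrier, counted from the complex of the two partners, falls by 2.8 kcal/mol; both barriers are in electronic energy in the gas phase. With a third functional, from B3LYP-D3(BJ)/def2-SVP to ωB97X-D/def2-SVP//B3LYP-D3(BJ)/def2-SVP the barrier, counted from the complex of the two partners, moves by 0.7 kcal/mol: the two values count as about the same; both barriers are in electronic energy in the gas phase.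

Two solvents, each in two continuum models, come last. For the first of them, at B3LYP-D3(BJ)/def2-SVP, in electronic energy, a conductor-like polarizable continuum model of acetonitrile in place of the gas phase raises the barrier, counted from the complex of the two partners, by 1.6 kcal/mol, and at B3LYP-D3(BJ)/def2-SVP, in electronic energy, the SMD (solvation model based on density) continuum model of acetonitrile in place of the gas phase raises the barrier, counted from the complex of the two partners, by 1.7 kcal/mol. For the second, at B3LYP-D3(BJ)/def2-SVP, in electronic energy, a conductor-like polarizable continuum model of toluene in place of the gas phase moves the barrier, counted from the complex of the two partners, by 0.9 kcal/mol: the two values count as about the same, and at B3LYP-D3(BJ)/def2-SVP, in electronic energy, the SMD (solvation model based on density) continuum model of toluene in place of the gas phase moves the barrier, counted from the complex of the two partners, by 0.9 kcal/mol: the two values count as about the same.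

The step has a reaction energy of -25.8 kcal/mol at B3LYP-D3(BJ)/def2-SVP in the gas phase, in electronic energy, between the minima at the two ends of the path. The same path shows a reaction energy of -33.9 kcal/mol at ωB97M-V/def2-TZVP//B3LYP-D3(BJ)/def2-SVP in the gas phase, in electronic energy, between the minima at the two ends of the path.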